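In the acetyl-substituted quinone `CC(=O)[C:7]1=[CH:4]C(=O)C=CC1=O`, C7 carries the acetyl group and is joined to a ring carbonyl, while its double-bond partner C4 carries a hydrogen and stands next to the other ring carbonyl. The labelling `CC(=O)C1=CC(=O)[CH:1]=[CH:8]C1=O` marks the second double bond of the same six-membered ring, C1-C8, where each carbon bears one hydrogen. C8 stands next to the carbonyl joined to the acetyl-bearing ring carbon, and C1 stands next to the other ring carbonyl. The partner, the nitrile imine `[CH:2]#[N+:3][NH-:6]`, has the hydrogen-bearing carbon C2 at one end, N3 in the middle and the hydrogen-bearing nitrogen N6 at the other end, with a positive formal charge on N3 and a negative one on N6.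

Each path joins C2 to one carbon of a ring double bond and N6 to the other, so two bonds form and a new five-membered ring closes onto the quinone. In path 2, C2-C4 and N6-C7 form, giving `CC(=O)[C@@:7]12[NH:6][N:3]=[CH:2][C@@H:4]1C(=O)C=CC2=O`. In path 3, C2-C1 and N6-C8 form, giving `CC(=O)C1=CC(=O)[C@@H:1]2[CH:2]=[N:3][NH:6][C@@H:8]2C1=O`. In path 4, C2-C8 and N6-C1 form, giving `CC(=O)C1=CC(=O)[C@H:1]2[NH:6][N:3]=[CH:2][C@H:8]2C1=O`. In path 1, C2-C7 and N6-C4 form, giving `CC(=O)[C@]12C=NN[C@H]1C(=O)C=CC2=O`. Path 2 and path 1 turn the acetyl-bearing ring carbon into a quaternary centre, whereas path 3 and path 4 leave its double bond in place.

From the structures alone, the forecaster reasoned that path 3 and path 4 would have the lowest barriers, since both new bonds would form at secondary carbons. The forecaster argued that the carbonyl beside C8 would belong to a more strongly withdrawing array, and mistakenly took this to make C8 slightly more electrophilic than C1, although a stronger π acceptor on C8 would make the far carbon, C1, the more electrophilic one. On the forecaster's premise, path 4 should lie below path 3. Path 2 should pay for building a quaternary centre at C7. The forecaster judged that path 1 would have the highest barrier, since C2 would have to bond to the acetyl-bearing C7. The forecaster expected that the barriers would rise from path 4 through path 3 and path 2 to path 1.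

Unless something else is named, an energy here is an electronic energy at ωB97M-V/def2-TZVP on geometries from B3LYP-D3(BJ)/def2-SVP in the gas phase, and a barrier is counted from the separated molecules. The blind forecast that the barriers would rise in the order path 4, path 3, path 2 and path 1 does not hold: in rising order of the barrier in electronic energy above the separated molecules at ωB97M-V/def2-TZVP//B3LYP-D3(BJ)/def2-SVP in the gas phase: path 2, -4.4 kcal/mol; path 1, -3.0 kcal/mol; path 4, -0.2 kcal/mol, and path 3, 0.1 kcal/mol, about the same.

The saddle points come next. Each transition state contains a ring of five reacting atoms. For the charges below, the charges are IAO charges and the bond orders are of Wiberg's kind, in the IAO basis, at B3LYP-D3(BJ)/def2-SVP. Path 2 shows C2-C4 at 2.23 Å and N6-C7 at 2.54 Å at the transition state of path 2, and path 3 shows C2-C1 at 2.28 Å and N6-C8 at 2.39 Å at the transition state of path 3. Path 4 comes to C2-C8 at 2.28 Å and N6-C1 at 2.39 Å at the transition state of path 4, and path 1 comes to C2-C7 at 2.38 Å and N6-C4 at 2.21 Å at the transition state of path 1. The transition state is early in all four paths. The two ring carbons under attack carry their own charges in each path. Path 2 has C4 with a charge of -0.14 e at the transition state of path 2 and C7 with a charge of -0.10 e. Path 3 has C1 with a charge of -0.18 e at the transition state of path 3 and C8 with a charge of -0.16 e. Path 4 has C8 with a charge of -0.18 e at the transition state of path 4 and C1 with a charge of -0.16 e. Path 1 has C7 with a charge of -0.12 e at the transition state of path 1 and C4 with a charge of -0.12 e.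

Path 2 and path 1 attack the same double bond, with the two ends of the dipole exchanged. For this pair, the barrier in electronic energy above the separated molecules at ωB97M-V/def2-TZVP//B3LYP-D3(BJ)/def2-SVP in the gas phase of path 1 lies 1.4 kcal/mol above that of path 2. Path 2 is favoured over path 1, of the paths computed. Path 3 and path 4 attack the second double bond of the ring. Set beside path 3, the barrier in electronic energy above the separated molecules at ωB97M-V/def2-TZVP//B3LYP-D3(BJ)/def2-SVP in the gas phase of path 2 lies 4.5 kcal/mol below that of path 3. Set beside path 4, the barrier in electronic energy above the separated molecules at ωB97M-V/def2-TZVP//B3LYP-D3(BJ)/def2-SVP in the gas phase of path 2 lies 4.2 kcal/mol below that of path 4. The four paths span a range of 4.5 kcal/mol between the lowest and the highest value of the barrier in electronic energy above the separated molecules at ωB97M-V/def2-TZVP//B3LYP-D3(BJ)/def2-SVP in the gas phase in the series.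

Next come the four products: in rising order of the reaction energy in electronic energy between the separate, relaxed molecules of the two sides at ωB97M-V/def2-TZVP//B3LYP-D3(BJ)/def2-SVP in the gas phase: path 2, -66.7 kcal/mol; path 1, -65.4 kcal/mol; path 3, -64.3 kcal/mol, and path 4, -63.6 kcal/mol, about the same. Does the reaction energy go along with the barrier here? Among the four paths, in every pair that differs in both, the lower barrier in electronic energy above the separated molecules at ωB97M-V/def2-TZVP//B3LYP-D3(BJ)/def2-SVP in the gas phase goes with the lower reaction energy between the separate, relaxed molecules of the two sides.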